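Before any number is trusted, what does the drawing itself commit us to? The reaction as drawn is `C[C:7]1=[CH:12][CH:11]=[C:4](C2OCCO2)[CH2:6][CH2:9]1.Cl[C:1]#[CH:8]>>C[c:7]1[cH:12][cH:11][c:4](C2OCCO2)[cH:6][cH:9]1.Cl[CH:1]=[CH2:8]`. The six-membered ring on the left holds two adjacent saturated carbons, C6 and C9. C6 carries H6 and is bonded to C4, which bears a five-membered ring with two oxygens. C9 carries H9 and is bonded to C7, which bears the methyl group. On the other partner, C1 bears the chlorine and C8 bears a hydrogen. H6-C6 and C9-H9 break; H6-C8 and H9-C1 form. The step drawn here, read from left to right, is a transfer of two hydrogens from a cyclohexadiene to an alkyne, drawn as one step.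

How high is the saddle point between these two ends? A sceptic asks something else alongside it: what has to be named before a quoted barrier means anything? Here the level is ωB97M-V/def2-TZVP//B3LYP-D3(BJ)/def2-SVP in the gas phase, energies are told in electronic energy and a barrier is measured from the separated molecules, save where something else is named. Start with the bare electronic energy. The calculation finds a barrier of 31.5 kcal/mol at ωB97M-V/def2-TZVP//B3LYP-D3(BJ)/def2-SVP in the gas phase, in electronic energy, above the separated molecules.

Does that figure survive once the molecules vibrate? The zero-point term brings a barrier of 28.7 kcal/mol at ωB97M-V/def2-TZVP//B3LYP-D3(BJ)/def2-SVP in the gas phase, in electronic energy with zero-point energy, above the separated molecules. What, then, of the enthalpy? Here the step has a barrier of 28.2 kcal/mol at ωB97M-V/def2-TZVP//B3LYP-D3(BJ)/def2-SVP in the gas phase, in enthalpy, above the separated molecules.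

The free energy of activation is the free energy of the saddle point minus that of the reactants, at a stated temperature and standard state. Two choices must now be declared: the treatment of the low modes and the standard state. The harmonic treatment comes out as a barrier of 39.5 kcal/mol at ωB97M-V/def2-TZVP//B3LYP-D3(BJ)/def2-SVP in the gas phase, in free energy (harmonic, 1 atm), above the separated molecules. The treatment of the low modes after Grimme yields a barrier of 40.2 kcal/mol at ωB97M-V/def2-TZVP//B3LYP-D3(BJ)/def2-SVP in the gas phase, in free energy (low modes after Grimme, 1 atm), above the separated molecules. What does the other standard state give? The harmonic route arrives at a barrier of 37.6 kcal/mol at ωB97M-V/def2-TZVP//B3LYP-D3(BJ)/def2-SVP in the gas phase, in free energy (harmonic, 1 M), above the separated molecules. The route after Grimme arrives at a barrier of 38.4 kcal/mol at ωB97M-V/def2-TZVP//B3LYP-D3(BJ)/def2-SVP in the gas phase, in free energy (low modes after Grimme, 1 M), above the separated molecules.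

One question remains: where does the count begin? The two partners meet in a complex at the reactant end of the path, and that minimum is a starting point of its own. From this complex the calculation gives a barrier of 35.8 kcal/mol at ωB97M-V/def2-TZVP//B3LYP-D3(BJ)/def2-SVP in the gas phase, in electronic energy, above the complex of the two partners. In free energy, the same complex yields a barrier of 34.5 kcal/mol at ωB97M-V/def2-TZVP//B3LYP-D3(BJ)/def2-SVP in the gas phase, in free energy (harmonic, 1 M), above the complex of the two partners. How far apart do the two zeros lie? Counted from the complex of the two partners the barrier in electronic energy at B3LYP-D3(BJ)/def2-SVP in the gas phase is 6.6 kcal/mol higher than counted from the separated molecules. Keep basis-set superposition in mind: with a double-zeta basis, partners that sit close use each other's basis functions, so the complex and the saddle point both come out a few kcal/mol too low relative to the separated molecules.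

Where does the step lead? The path shows a -59.3 kcal/mol reaction energy at B3LYP-D3(BJ)/def2-SVP in the gas phase, in electronic energy, between the minima at the two ends of the path. The step has a -55.5 kcal/mol reaction energy at ωB97M-V/def2-TZVP//B3LYP-D3(BJ)/def2-SVP in the gas phase, in electronic energy, between the minima at the two ends of the path.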